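Student: What exactly changes in this step, and what can I carry over to a further step of its kind?

Tutor: Begin with the groups on and next to the reacting atoms in `Cl[C:3]#[N+:2][O-:6].O=C1C=CC(=O)[CH:8]=[C:1]1Cl>>O=C1C=CC(=O)[C@@H:8]2[C:3](Cl)=[N:2][O:6][C@:1]12Cl`. The step drawn here, read from left to right, is a 1,3-dipolar cycloaddition of a nitrile oxide to an alkene.

On the left, the nitrile oxide is a short chain: a chlorine on C3, a triple bond from C3 to N2, and O6 bonded to N2, with a formal plus charge on N2 and a formal minus charge on O6. Its partner is chlorobenzoquinone, a six-membered ring with two carbonyl groups. The reacting alkene in that ring is C8-C1. C1 carries the chlorine and is bonded to one carbonyl carbon; C8 carries a hydrogen and is bonded to the other carbonyl carbon.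

On the right stands a single molecule with two fused rings. Two bonds are new: C3-C8 and O6-C1. C8-C1 drops to a single bond, and it is the edge shared by the six-membered ring and a new five-membered ring of C1, C8, C3, N2 and O6. C3-N2, triple on the left, is drawn double here. The product has no formal charges, and C1 now bears chlorine and oxygen on one carbon.

By reaction energy is meant the difference between the separate, relaxed molecules of the two sides; the comparison is of electronic energies in the gas phase; the two levels differ in how the energy is computed, not in the structures: the geometries are those of B3LYP-D3(BJ)/def2-SVP. The reaction energy of this step is -35.5 kcal/mol at B3LYP/def2-SVP, -43.2 kcal/mol at B3LYP-D3(BJ)/def2-SVP; the shift is -7.7 kcal/mol. Within the class, over 1,539 counted steps, the same change of level shifts the reaction energy by -7.3 kcal/mol in the median, by -8.8 kcal/mol to -5.9 kcal/mol in eight of ten; among those counted, this step lies inside that span. Given a further step of the class, take 7.3 kcal/mol off its reaction energy at B3LYP/def2-SVP to estimate the one at B3LYP-D3(BJ)/def2-SVP, allowing 1.5 kcal/mol (how far that span reaches from its median); it is the shift's spread that the margin measures: how near either level comes to the true value is another matter. For this step the rule yields -35.5 kcal/mol less 7.3 kcal/mol, that is -42.8 kcal/mol; at B3LYP-D3(BJ)/def2-SVP the calculation gives -43.2 kcal/mol, a gap of 0.4 kcal/mol, inside the margin. B3LYP-D3(BJ)/def2-SVP puts this step's reaction energy too high: on the same geometries ωB97M-V/def2-TZVP gives -51.6 kcal/mol.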